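`c1(=O)c2[c:3]([c:5](-[c:1]3[cH:7]cc(F)n[c:8]3[F:6])[n:9]n1Cc1ccc(Cl)cc1)[CH2:2]CCC2`

The molecule joins a pyridazinone ring to a difluoropyridine ring through the single bond C5-C1, and the pyridazinone ring also carries a fused saturated carbon ring and, on nitrogen, a chlorobenzyl group. The structure is `c1(=O)c2[c:3]([c:5](-[c:1]3[cH:7]cc(F)n[c:8]3[F:6])[n:9]n1Cc1ccc(Cl)cc1)[CH2:2]CCC2`. The moving part is C5-C1, and the task in this exam answer is to follow rotation about that bond from the drawing onward.

What happens here is a turn about the bond that joins two aromatic rings, through the plane. Around C5-C1, N9 is bare, C3 belongs to a fused ring, C7 bears a hydrogen and C8 bears a fluorine. In the flat form C3 lines up with C7, and N9 with C8. The origin of both energies and geometries is the neural network potential OrbMol v2.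

The forecaster looked at the neighbours on each side of the moving bond and singled out one real obstacle per ring. The methylene on C3, locked in the fused ring and holding H2, was treated like an ortho alkyl group, and it was judged to press hard against H7 in the flat form, much as in an ortho-methyl biaryl. The forecaster also pointed the N9 lone pair at the electron-rich F6, counted that contact as a repulsion of negative regions and not as crowding, and noted that this pairing spared the molecule the worse meeting of methylene with fluorine. Conjugation between the rings was given little credit, both rings being electron-poor, and a strongly twisted minimum was predicted on that ground. The barrier was then built up mainly from the clash of the methylene hydrogen, with a further share from the repulsion of nitrogen and fluorine. Regained conjugation and splaying of the bond angles were taken off that sum, and the forecaster settled on a single figure.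

The calculation follows the rotation from the first minimum through the transition state to the second minimum. The potential was fitted to ωB97M-V/def2-TZVPD. The geometry comes first in a full answer. The twist about C5-C1 is about 60° in the first minimum, 7° at the saddle point and about 75° in the second minimum. The guess for the twist at the start, 57°, lay about 3° too narrow. The torsion angle C3-C5-C1-C8 measures 172° in the transition state. The contacts at the saddle come next. On the edge where C3 faces C7, the closest contact at the transition state is H2···H7 at 1.87 Å. At the transition state, where N9 meets C8, N9···F6 is down to 2.52 Å. Bond length and bond angle complete the geometric account. At the saddle point C5-C1 reads 1.50 Å; it is 1.49 Å in the first minimum and 1.49 Å in the second minimum. In the first minimum the angle C5-C1-C8 is 123°, at the saddle point 123°, in the second minimum 122°. The energies follow.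

The measure is gas-phase electronic energy, from the starting minimum. Rotation from the first minimum crosses a saddle point 10.6 kcal/mol above the start. The path started from one initial conformer. The guess for the barrier, 6.5 kcal/mol, lay 4.1 kcal/mol too low. The end lies 1.2 kcal/mol above the start. The second minimum faces a return barrier of 9.4 kcal/mol. Only this passage was computed, not the one that brings C3 past C8.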